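Before any number is quoted, look at what is drawn. In `COC(=O)[CH:9]=[N+:7]=[N-:3]` the carbon C9 bears a methyl ester group and is joined to N7, which carries the formal positive charge; the terminal N3 carries the negative one. In `CN(C)[CH:5]=[CH2:6]` the dimethylamino group sits on C5, and C6 is a bare methylene end. The product `COC(=O)[C@H:9]1[N:7]=[N:3][CH2:6][C@@H:5]1N(C)C` is a ring of five atoms, so two new bonds are needed: C9-C5 forms and N3-C6 forms. That puts the ester-bearing carbon next to the amine-bearing one. C5-C6 drops to a single bond, and so does C9-N7.

How high is the saddle point of this step? The question is incomplete until a convention is fixed: unless something else is named, an energy here is an electronic energy at ωB97M-V/def2-TZVP on geometries from B3LYP-D3(BJ)/def2-SVP in the gas phase, and a barrier is counted from the separated molecules. In that convention the calculation finds a barrier in electronic energy above the separated molecules at ωB97M-V/def2-TZVP//B3LYP-D3(BJ)/def2-SVP in the gas phase that comes to 21.6 kcal/mol.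

What does the vibrational ground state do to it? Here going from electronic energy to electronic energy with zero-point energy at B3LYP-D3(BJ)/def2-SVP in the gas phase raises the barrier, counted from the separated molecules, by 1.2 kcal/mol. And thermal energy? For that, going from electronic energy to enthalpy at B3LYP-D3(BJ)/def2-SVP in the gas phase moves the barrier, counted from the separated molecules, by 0.7 kcal/mol, which counts as about the same. What happens on the way to a free energy? The answer is that going from electronic energy to free energy (harmonic, 1 atm) at B3LYP-D3(BJ)/def2-SVP in the gas phase raises the barrier, counted from the separated molecules, by 13.5 kcal/mol.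

How are the soft vibrations to be counted? In the treatment after Grimme, the entropy of each vibration is blended between a harmonic oscillator and a free rotor, leaning toward the rotor as the vibration gets softer, while zero-point energy and enthalpy remain harmonic. With it, the computed result is a barrier in free energy (low modes after Grimme, 1 atm) above the separated molecules at ωB97M-V/def2-TZVP//B3LYP-D3(BJ)/def2-SVP in the gas phase that comes to 36.3 kcal/mol. Which standard state is meant? With the other one, the same saddle point shows a barrier in free energy (low modes after Grimme, 1 M) above the separated molecules at ωB97M-V/def2-TZVP//B3LYP-D3(BJ)/def2-SVP in the gas phase that comes to 34.4 kcal/mol.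

What if only the level is exchanged? Then, keeping the structures of the saddle point and of the minima on both sides as B3LYP-D3(BJ)/def2-SVP gave them, the barrier in electronic energy above the separated molecules in the gas phase is 16.0 kcal/mol at B3LYP-D3(BJ)/def2-SVP, 13.0 kcal/mol at B3LYP-D3(BJ)/6-31G(d), 17.6 kcal/mol at M06-2X/6-31G(d), 23.0 kcal/mol at M06-2X/def2-TZVP and 21.6 kcal/mol at ωB97M-V/def2-TZVP. Against the level of the geometry, set against B3LYP-D3(BJ)/def2-SVP, M06-2X/def2-TZVP//B3LYP-D3(BJ)/def2-SVP raises the barrier, counted from the separated molecules, by 7.0 kcal/mol, both in electronic energy in the gas phase. With the other basis, set against B3LYP-D3(BJ)/def2-SVP, B3LYP-D3(BJ)/6-31G(d)//B3LYP-D3(BJ)/def2-SVP lowers the barrier, counted from the separated molecules, by 3.0 kcal/mol, both in electronic energy in the gas phase.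

Does a surrounding medium matter? For one model, going from the gas phase to the SMD (solvation model based on density) continuum model of acetonitrile at B3LYP-D3(BJ)/def2-SVP, in electronic energy, moves the barrier, counted from the separated molecules, by 0.6 kcal/mol, which counts as about the same. For another, going from the gas phase to the SMD (solvation model based on density) continuum model of toluene at B3LYP-D3(BJ)/def2-SVP, in electronic energy, moves the barrier, counted from the separated molecules, by 0.0 kcal/mol, which counts as about the same.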